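What can be read off the drawing alone? The reactant `Fc1cccc(/[CH:8]=[CH:5]/[O:2][CH2:7][CH:4]=[CH2:1])c1` has a ring of six carbons bearing a fluorine, and that ring is attached to C8. C8 is doubly bonded to C5, C5 carries the ether oxygen O2, and O2 is joined to the methylene carbon C7. Beyond C7 stand C4 and the terminal methylene C1. In the product `Fc1cccc([C@@H:8]([CH2:1][CH:4]=[CH2:7])[CH:5]=[O:2])c1` the aryl-bearing carbon C8 is tied to C1, and C5 with O2 has become an aldehyde group.

Which bonds must change, then? C8-C1 forms. O2-C7 breaks. C5-O2 rises to a double bond and C7-C4 rises to a double bond. C8-C5 drops to a single bond, and C4-C1 drops to a single bond. The reacting atoms form a ring of six atoms at the transition state, and its shape is a boat.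

What would one say with no number at hand? The forecaster reasoned that a cyclic shift of this kind is pericyclic, so that it should pass through one transition state with no intermediate on the way. On the height, the forecaster thought that the aryl ring on C8 would stabilise the character developing at that carbon. It reasoned that the fluorine would offset this slightly by induction. The forecaster argued that the boat shape should add a penalty back, and its figure for the barrier was expected to come from weighing these. On the sequence, the forecaster expected the carbon-oxygen bond to loosen ahead of the carbon-carbon bond. The forecaster reasoned that the allyl fragment and the aryl-bearing fragment would both be comfortable as weakly bound partners. The forecaster judged that the reaction should release only a moderate amount of energy, so that the transition state should sit midway between the two ends.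

Before any value can be weighed, what do the words mean? On the quantities that describe the bonds, the charges are IAO charges and the bond orders are of Wiberg's kind, in the IAO basis. On the energies, unless something else is named, an energy here is an electronic energy at B3LYP-D3(BJ)/def2-SVP in the gas phase, and a barrier is counted from the minimum at the reactant end of the path.

Now the path itself. Where do the two ends of the six-atom chain stand, and what has been paid, on the reactant side of the top? The calculation finds that at 25% of the stretch of the path in which the bonds change the electronic energy at B3LYP-D3(BJ)/def2-SVP in the gas phase is 27.5 kcal/mol above the minimum at the reactant end of the path, with C8-C1 at 2.58 Å (bond order 0.13), O2-C7 at 1.84 Å (0.56).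

Where is the top? The transition state lies at 38% of the stretch of the path in which the bonds change. How high is it? The path's own summit gives a barrier in electronic energy above the minimum at the reactant end of the path at B3LYP-D3(BJ)/def2-SVP in the gas phase that comes to 29.5 kcal/mol. On the same geometries a second level yields a barrier in electronic energy above the minimum at the reactant end of the path at ωB97M-V/def2-TZVP//B3LYP-D3(BJ)/def2-SVP in the gas phase that comes to 35.7 kcal/mol. Regarding that height, the blind forecast of 30.0 kcal/mol for the barrier in electronic energy above the minimum at the reactant end of the path at B3LYP-D3(BJ)/def2-SVP in the gas phase was 0.5 kcal/mol too high, which counts as a hit. As to where the summit sits, the blind forecast that the transition state would be central holds: judged by how far the bond changes have come, the transition state is central.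

What remains to look at beyond the top is the contact between C8 and C1 and whatever is left between O2 and C7. On the product side, at 76% of the stretch of the path in which the bonds change the electronic energy at B3LYP-D3(BJ)/def2-SVP in the gas phase is 16.6 kcal/mol above the minimum at the reactant end of the path, with C8-C1 at 1.97 Å (bond order 0.71), O2-C7 at 2.41 Å (0.05).

Do the two bonds keep pace? O2-C7 reaches half of its change at 30% of the stretch of the path in which the bonds change, whereas C8-C1 reaches half of its change at 58% of that stretch. The blind forecast that O2-C7 would change before C8-C1 along the path holds: along the path C8-C1 lags behind O2-C7.

And is there any break in the course of the path? The forecast that the path would run in one stage holds: the path has a single stage.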